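`O=c1o[cH:4][cH:5][cH:7][c:6]1F.[CH:1]#[CH:2]>>O=C1O[C@H:4]2[CH:5]=[CH:7][C@:6]1(F)[CH:1]=[CH:2]2`

`O=c1o[cH:4][cH:5][cH:7][c:6]1F.CS[C:2]#[CH:1]>>CS[C:2]1=[CH:1][C@:6]2(F)C(=O)O[C@H:4]1[CH:5]=[CH:7]2`

As drawn, from left to right, either reaction is a Diels-Alder reaction of a 2-pyrone with an alkyne.

One change between the two structures: on C2 of the alkyne, the hydrogen member has a hydrogen atom and the methylthio member has a methylthio group, attached through sulfur. The other molecule is the same in both, a six-membered pyrone ring. Its ring oxygen lies between the lactone carbonyl carbon and C4, and the carbonyl carbon is bonded to C6, which bears fluorine. From C6 the ring runs through C7 and C5 to C4. That stretch is the diene, with double bonds C6-C7 and C5-C4 and the single bond C7-C5 between them. The alkyne is C1 and C2, joined by a triple bond, and C1 bears a hydrogen atom in both members. Two bonds form: C6-C1 and C4-C2. No bond breaks as drawn. C7-C5 rises to a double bond, C6-C7 and C5-C4 each drop to a single bond, and C1-C2 drops to a double bond. The changed group sits directly on a reacting atom: C2 gains the bond to C4. Each product is a bridged bicyclic lactone with bridgeheads C4 and C6, linked by three two-atom bridges: the lactone carbon and oxygen, C5 and C7, and C2 and C1. Fluorine stays on C6, and the methylthio member's product keeps its methylthio group on C2, next to C4.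

The two barriers have one kind of zero: the separated molecules; two barriers that lie 1.0 kcal/mol or less apart count as too close to call; the energies at both levels rest on the geometries optimised at B3LYP-D3(BJ)/def2-SVP; the barriers are told in electronic energy, in the gas phase. At M06-2X/def2-TZVP, the hydrogen member has a barrier of 21.1 kcal/mol and the methylthio member one of 19.0 kcal/mol; the methylthio member's is the lower by 2.1 kcal/mol. At ωB97M-V/def2-TZVP one finds a barrier of 21.3 kcal/mol for the hydrogen member and of 18.7 kcal/mol for the methylthio member; the methylthio member's is the lower by 2.6 kcal/mol. With the change of level the hydrogen member's barrier moves by +0.2 kcal/mol and the methylthio member's by -0.3 kcal/mol; the gap, the methylthio member's barrier less the hydrogen member's, goes from -2.1 kcal/mol to -2.6 kcal/mol: a move of 0.5 kcal/mol. Over 533 counted pairs, made of 315 reactions of this class, a gap moves by 0.3 kcal/mol in the median where a barrier moves by 0.5 kcal/mol (sizes alone), and by 0.6 kcal/mol or less in eight pairs of ten; the order that is called at M06-2X/def2-TZVP, in 319 pairs, stands at ωB97M-V/def2-TZVP in 273, is turned round in none and is too close to call in 46; the count holds this pair too. As for a further pair of this class, the gap at ωB97M-V/def2-TZVP is usually found within 0.6 kcal/mol of the gap at M06-2X/def2-TZVP; a barrier by itself moves by 0.5 kcal/mol in the median, more than a gap (0.3 kcal/mol) but less than twice as far; none of these numbers says how accurate either level is. For this pair the gap's move is 0.5 kcal/mol: within the 0.6 kcal/mol of eight in ten; the pair's order holds: the methylthio member has the lower barrier at M06-2X/def2-TZVP and at ωB97M-V/def2-TZVP.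

How often such an estimate holds was counted on some computed cases of the class; for further cases it may hold less often.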